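I start with what is drawn. The reactant is `C[C:1]1(/C=N/N)[O:2][NH:7]1`. It holds a ring of three atoms: C1, O2 and N7. C1 carries a methyl group and a chain. In that chain a carbon is doubly bonded to a nitrogen, and that nitrogen is bonded to a terminal amino nitrogen. N7 carries one hydrogen. O2 has only its two ring neighbours.

Now the product, `C/[C:1](=C\N=[NH2+])[NH:7][O-:2]`. The ring is gone. C1-O2 breaks. N7 still sits between C1 and O2. O2 is drawn with a negative charge, and the terminal nitrogen of the chain with a positive one. C1 is now doubly bonded to the chain carbon next to it, the chain's C=N bond drops to a single bond, and its N-N bond rises to a double bond. I count the hydrogens on both sides. They agree, so no proton moves.

What would one expect from this alone? The forecaster reasoned that the bonding pair would stay on O2 and that the positive charge would flow from C1 down the chain to the terminal nitrogen. It reasoned that opening a small ring of this kind should ease the climb. The forecaster thought that the separated charges, with no surroundings to steady them, should place the open form above the closed ring in energy. From that the forecaster inferred that the transition state would look like the product. The forecaster pictured the cleavage, the flattening of C1 and the charge flow as one continuous motion, so it expected no separate second phase. For the height of the barrier it weighed the ring opening against the cost of the charge separation and guessed a middling value.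

Now I walk the path. I fix my conventions before any number: energies are given in electronic energy at B3LYP-D3(BJ)/def2-SVP in the gas phase, unless something else is named, and a barrier is counted from the minimum at the reactant end of the path. Also, bond orders are Wiberg bond orders in the IAO basis and charges are IAO charges.

I watch the ring bond between carbon and oxygen at the start of the stretch. 2% into the stretch of the path in which the bonds change, the electronic energy at B3LYP-D3(BJ)/def2-SVP in the gas phase stands at 6.7 kcal/mol above the minimum at the reactant end of the path; C1-O2 is 1.48 Å long (bond order 0.87).

Next I look at the same bond further on, near the middle of the stretch. 47% into that stretch the energy stands at 22.1 kcal/mol; C1-O2 is 1.74 Å long (bond order 0.69).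

Where is the top? According to the calculation, the transition state lies at 99% of the stretch of the path in which the bonds change. On the position of that saddle point: the blind forecast that the transition state would be late holds: judged by how far the bond changes have come, the transition state is late.

How does the course of the path look as a whole? The forecast that the path would run in one stage holds: along the path the bonds change in one stage.

How high is the top? The climb comes out as a barrier of 33.6 kcal/mol in electronic energy above the minimum at the reactant end of the path at B3LYP-D3(BJ)/def2-SVP in the gas phase. On the same geometries, the second level of theory gives a barrier of 39.2 kcal/mol in electronic energy above the minimum at the reactant end of the path at ωB97M-V/def2-TZVP//B3LYP-D3(BJ)/def2-SVP in the gas phase. As for the height, the blind forecast of 27.0 kcal/mol for the barrier in electronic energy above the minimum at the reactant end of the path at B3LYP-D3(BJ)/def2-SVP in the gas phase was 6.6 kcal/mol too low.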